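Begin at the reactant end of the path, before any bond has started to change. The step as drawn is `CC[C:8](=[O:6])/[CH:5]=[C:3](/C)[O:2][C:7](=O)OC>>CC/[C:8]([O:6][C:7](=O)OC)=[CH:5]/[C:3](C)=[O:2]`. As drawn, from left to right, this step is a 1,5-shift of an acyl group between the two oxygens of an enol ester of a 1,3-dicarbonyl compound.

So what do you have in front of you at that end? Take the left-hand molecule and walk along its chain. You start at C8, a ketone carbon: it carries an ethyl group, is doubly bonded to O6 and singly bonded to C5. C5 bears one hydrogen and is doubly bonded to C3. C3 carries a methyl group and is singly bonded to O2. O2 in turn is bonded to C7, the carbon of a methoxycarbonyl group, which has a carbonyl oxygen and a methoxy group of its own. That methoxycarbonyl group is the acyl group of this step. Between which atoms does it move? Between O2 and O6, the two oxygens at the ends of the chain O2, C3, C5, C8, O6.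

Now read the right-hand molecule the same way. C8 still carries its ethyl group, but it is doubly bonded to C5 and singly bonded to O6, and O6 now carries the methoxycarbonyl group. C5 still bears its hydrogen. C3 still carries its methyl group and has become the ketone carbon, doubly bonded to O2. The two ends of the chain have traded roles.

Which bonds change on the way? One bond forms and one breaks. O6-C7 forms, and O2-C7 breaks. Four further bonds in the chain change their order. C8-C5 rises to a double bond, and C3-O2 rises to a double bond. O6-C8 drops to a single bond, and C5-C3 drops to a single bond. And what stays untouched? The ethyl group on C8, the methyl group on C3, the hydrogen on C5, and the carbonyl oxygen and methoxy group on C7. Notice what tells the two ends of the chain apart as drawn: an ethyl group at one end, a methyl group at the other.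

Where, then, along the path between these two molecules does the saddle point lie?

Energies are electronic, at B3LYP-D3(BJ)/def2-SVP in the gas phase, counted from the minimum at the reactant end of the path; how far a bond has come means the share made of its change in Wiberg bond order between the path's two ends. The barrier comes to 15.5 kcal/mol, the reaction energy to +0.5 kcal/mol. The saddle point has O6-C7 at 1.71 Å (bond order 0.48) and O2-C7 at 1.71 Å (bond order 0.48). At the saddle point the two forming and breaking bonds have come 50% of their way on the mean; its class, 73 steps computed alike, has a median of 50%, with eight of ten from 49% to 51%: this step lies at that median. Cut in two at their median reaction energy, +0.3 kcal/mol, these steps stand so: the half with the lower reaction energies has its saddle points at a median of 50%, the other half at 51%: within a point of each other: in this class the two halves do not part; this step is of the half with the higher reaction energies. Taken class by class, 87 classes computed alike: the classes' saddle points lie at a median of 27% in the third with the most downhill median reaction energies (-107.9 kcal/mol to -31.5 kcal/mol), 39% in the middle third, 51% in the third at the uphill end (-9.5 kcal/mol to +39.7 kcal/mol); this step's class, at +0.3 kcal/mol, belongs to the last third; for related steps textbooks know this direction, the more downhill the earlier the saddle point, as the Hammond postulate. Within one point of the median of this step's class: there lie eight of ten or more of its steps, and so much a next step of the class has to allow for.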